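Look at what sits on the reacting atoms in `C[S:6]C.C[CH:8](C)[Br:4]>>C[S+:6](C)[CH:8](C)C.[Br-:4]`. On the left, S6 carries two methyl groups and nothing else, and you will find no formal charge on either partner. C8 carries two methyl groups, one hydrogen and the bromine Br4. On the right, S6 has three carbon neighbours, its two methyl groups and C8, and it bears a positive charge beside a free bromide ion. The step drawn here, read from left to right, is a bimolecular alkylation of a sulfide by an alkyl halide to a sulfonium salt. Count the changes on the drawing: S6-C8 forms and C8-Br4 breaks, one bond each way, and C8 is the atom that the two bonds share.

What would you predict from the structures alone? You would expect S6 to attack C8 from the side opposite Br4. The forecaster reasoned that the two bond changes would be coupled through a single transition state with no intermediate. The forecaster reasoned that a neutral sulfur partner and a good leaving group would let the breaking of C8-Br4 lead slightly. The forecaster expected a central transition state. The forecaster reasoned that the two methyl groups on C8 would raise the barrier. It reasoned that building charge from neutral partners would add to the barrier as well.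

Now let us walk along the path from the reactant end. Barriers are counted from the complex of the two partners; unless something else is named they are given in electronic energy, in a conductor-like polarizable continuum model of acetonitrile, at B3LYP-D3(BJ)/ma-def2-SVP (with p functions on hydrogen); the geometries were optimised in that medium too. Charges are IAO charges and bond orders are Wiberg bond orders in the IAO basis.

Keep your eye on S6-C8 and C8-Br4: 2% into the stretch of the path in which the bonds change, the electronic energy at B3LYP-D3(BJ)/ma-def2-SVP (with p functions on hydrogen) in a conductor-like polarizable continuum model of acetonitrile stands at 5.0 kcal/mol above the complex of the two partners; S6-C8 is 3.18 Å long (bond order 0.02), C8-Br4 is 2.20 Å long (0.82).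

Where does the transition state lie? The transition state lies at 47% of the stretch of the path in which the bonds change. As for its place by bond order, the blind forecast that the transition state would be central holds: the two forming and breaking bonds have made 45% of their change in bond order at the transition state, on average: by that measure (under 40% early, over 60% late) it is central; where it lies on the way, in per cent of the stretch, is another measure.

How high is the climb to it? The calculation puts it at a barrier of 21.4 kcal/mol in electronic energy above the complex of the two partners at ωB97M-V/def2-TZVP//B3LYP-D3(BJ)/ma-def2-SVP (with p functions on hydrogen) in a conductor-like polarizable continuum model of acetonitrile. Beside that figure stands a barrier of 15.2 kcal/mol in electronic energy above the complex of the two partners at B3LYP-D3(BJ)/ma-def2-SVP (with p functions on hydrogen) in a conductor-like polarizable continuum model of acetonitrile. The blind forecast of 24.0 kcal/mol for the barrier in electronic energy above the complex of the two partners at B3LYP-D3(BJ)/ma-def2-SVP (with p functions on hydrogen) in a conductor-like polarizable continuum model of acetonitrile was 8.8 kcal/mol too high.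

Do S6-C8 and C8-Br4 change together or one after the other? C8-Br4 is half changed at 39% of the stretch of the path in which the bonds change, and S6-C8 is half changed at 62% of that stretch. The blind forecast that C8-Br4 would change before S6-C8 along the path holds: along the path C8-Br4 changes before S6-C8.

And the shape of the whole profile? The forecast that the path would run in one stage holds: the path runs in one stage.

Now look again at S6-C8 and C8-Br4, past the saddle point: 73% into the stretch of the path in which the bonds change, the electronic energy at B3LYP-D3(BJ)/ma-def2-SVP (with p functions on hydrogen) in a conductor-like polarizable continuum model of acetonitrile stands at 10.1 kcal/mol above the complex of the two partners; S6-C8 is 2.36 Å long (bond order 0.60), C8-Br4 is 2.96 Å long (0.10).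

The point at 73% of that stretch is not the path's end: its energy stands 20.4 kcal/mol above the minimum at the product end of the path. The calculation finds a -10.3 kcal/mol reaction energy in electronic energy between the minima at the two ends of the path at B3LYP-D3(BJ)/ma-def2-SVP (with p functions on hydrogen) in a conductor-like polarizable continuum model of acetonitrile.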